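Let us start with what we can read off the board. On the left we draw `COC(=O)C[N+:3](=[CH2:8])[O-:4].C/[CH:2]=[CH:7]\OC(F)(F)F>>COC(=O)C[N:3]1[CH2:8][C@@H:7](OC(F)(F)F)[C@@H:2](C)[O:4]1`. On the right we draw `COC(=O)C[N+:3](=[CH2:8])[O-:4].C/[CH:2]=[CH:7]\C(F)(F)F>>COC(=O)C[N:3]1[CH2:8][C@@H:7](C(F)(F)F)[C@@H:2](C)[O:4]1`. In both, the nitrone keeps its ester-bearing chain on N3, and its two ends, C8 and O4, reach across the alkene carbons C7 and C2. C8-C7 forms, O4-C2 forms, and a ring of five atoms closes. Both transition states we look at are endo. C2 carries a methyl group on both sides of the board. The one change sits on C7, an atom that gains a bond: a trifluoromethoxy group there in one member, a trifluoromethyl group there in the other.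

What should that change do? The forecaster reasoned that the trifluoromethyl group would pull down the empty orbital of the alkene and put its largest coefficient on C2. It expected that to suit O4 bonding at C2. The forecaster thought the trifluoromethoxy group only a weak donor. That alkene would then be mismatched with O4 at C2. It expected the trifluoromethyl member to have the lower barrier and guessed a size for the gap.

The level is ωB97M-V/def2-TZVP//B3LYP-D3(BJ)/def2-SVP in the gas phase, the energies are given in electronic energy and a barrier is counted from the separated molecules, unless something else is named. On the direction of the change, the blind forecast that the trifluoromethyl member would have the lower barrier holds: the barrier in electronic energy above the separated molecules at ωB97M-V/def2-TZVP//B3LYP-D3(BJ)/def2-SVP in the gas phase for the trifluoromethyl member, 7.9 kcal/mol, is lower than that for the trifluoromethoxy member, 14.1 kcal/mol. The blind forecast of 3.0 kcal/mol for the gap by which the trifluoromethyl member would lie below the other, both barriers taken in electronic energy above the separated molecules at ωB97M-V/def2-TZVP//B3LYP-D3(BJ)/def2-SVP in the gas phase, came out 3.2 kcal/mol too small. With both barriers on the board, the barrier in electronic energy above the separated molecules at ωB97M-V/def2-TZVP//B3LYP-D3(BJ)/def2-SVP in the gas phase of the trifluoromethoxy member lies 6.2 kcal/mol above that of the trifluoromethyl member.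

Now we go inside the two transition states, and we need our terms for that: bond orders are Wiberg bond orders in the IAO basis and charges are IAO charges, at B3LYP-D3(BJ)/def2-SVP. The varied group stands on C7. The bond to ask about to begin with is C8-C7, and its partner is O4-C2. C8-C7 and O4-C2 are about equally far along at the transition state of the trifluoromethoxy member. Over on the other side of the board, at the transition state of the trifluoromethyl member, O4-C2 and C8-C7 are about equally far along. Where on the path do these saddle points sit? The transition state is early in both members. The two members are about the same in the mean share of their change in bond order that the two forming bonds have made, the charge on C8, the charge on O4 and the synchronicity, all at the transition state.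

Let us look at the two alkene carbons, C7 with the varied group and C2 with the methyl group. Starting at the carbon with the varied group, the charge on C7 at the transition state of the trifluoromethoxy member, -0.03 e, is more positive than that at the transition state of the trifluoromethyl member, -0.27 e. At its neighbour, the charge on C2 at the transition state of the trifluoromethoxy member, -0.06 e, is more negative than that at the transition state of the trifluoromethyl member, -0.03 e.

Where does each step end, once the ring has closed? The reaction energy in electronic energy between the separate, relaxed molecules of the two sides at ωB97M-V/def2-TZVP//B3LYP-D3(BJ)/def2-SVP in the gas phase for the trifluoromethoxy member, -37.6 kcal/mol, is higher than that for the trifluoromethyl member, -40.1 kcal/mol. Finally, a second pair of barriers goes on the board: the barrier in electronic energy above the separated molecules at B3LYP-D3(BJ)/def2-SVP in the gas phase for the trifluoromethyl member, 1.0 kcal/mol, is lower than that for the trifluoromethoxy member, 6.2 kcal/mol.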